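In `C[C:1](C)=[N+:3]=[N-:5]`, C1 carries two methyl groups and is linked through N3 to the terminal nitrogen, N5. The formal charges lie on the two nitrogens, a positive one on N3 and a negative one on N5. In `C[C:6](C1OCCO1)=[CH2:9]`, a double bond joins C6 to C9. C9 is a methylene end with two hydrogens and no other group. C6 carries a methyl group and a ring substituent. That substituent is a five-membered ring holding two oxygen atoms and two methylene carbons, and it is bound through the carbon that stands between the oxygens. Neither C1 nor C6 bears a hydrogen.

The step as drawn is `C[C:1](C)=[N+:3]=[N-:5].C[C:6](C1OCCO1)=[CH2:9]>>C[C:1]1(C)[N:3]=[N:5][CH2:9][C@@:6]1(C)C1OCCO1`. As drawn, from left to right, this step is a 1,3-dipolar cycloaddition of a diazo compound to an alkene.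

Read across the arrow, the drawing shows that C1-C6 forms and that N5-C9 forms. The first of these joins two carbons that each carry two groups, and the second joins the terminal nitrogen to the methylene end. C1-N3 drops to a single bond, and C6-C9 drops to a single bond. In the drawn product N3 and N5 are joined by a double bond, and the formal charges are gone. The new ring runs from C1 through N3, N5, C9 and C6 and back to C1. C6 now has four carbon neighbours: C1, C9, its methyl group and the ring carbon of its substituent. The product is drawn with one configuration at that centre.

The setting, unless another is named: electronic energy, B3LYP-D3(BJ)/def2-SVP, the gas phase, with a barrier measured from the complex of the two partners. The bond orders are of Wiberg's kind, in the IAO basis.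

The pair to watch is C1-C6 and N5-C9: at 26% of the stretch of the path in which the bonds change, the electronic energy at B3LYP-D3(BJ)/def2-SVP in the gas phase is 14.7 kcal/mol above the complex of the two partners, with C1-C6 at 2.56 Å (bond order 0.14), N5-C9 at 2.37 Å (0.16).

Where does the transition state lie? 44% of the stretch of the path in which the bonds change lies before the transition state.

How high is the barrier? The calculation gives a barrier of 17.7 kcal/mol at B3LYP-D3(BJ)/def2-SVP in the gas phase, in electronic energy, above the complex of the two partners, with a barrier of 19.6 kcal/mol at ωB97M-V/def2-TZVP//B3LYP-D3(BJ)/def2-SVP in the gas phase, in electronic energy, above the complex of the two partners beside it.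

How far have the two forming bonds changed at that saddle point? At the transition state the two forming bonds stand, on average, at 34% of their change in bond order; under 40% counts as early and over 60% as late, so it is early; the per cent of the stretch measures something else, the place on the way.

The path has a single stage.

Look again at C1-C6 and N5-C9: at 96% of the stretch of the path in which the bonds change, the electronic energy at B3LYP-D3(BJ)/def2-SVP in the gas phase is 14.1 kcal/mol below the complex of the two partners, with C1-C6 at 1.78 Å (bond order 0.86), N5-C9 at 1.58 Å (0.93).

From the point at 96% of that stretch the energy has 12.7 kcal/mol yet to fall to the minimum at the product end of the path. The step as a whole carries a -26.8 kcal/mol reaction energy at B3LYP-D3(BJ)/def2-SVP in the gas phase, in electronic energy, between the minima at the two ends of the path. With the geometries unchanged, a better level, ωB97M-V/def2-TZVP, gives this step a reaction energy of -36.2 kcal/mol.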